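`FC(F)(F)c1cccc(-n2ncc3c2CCC[C:6]3=[O:3])c1.[FeH2:1]<-1<-2(<-[NH:8](CC[P:5]2(C)C)CC[P]1(C)C)<-[C-]#[O+]`

H1a and H1b sit directly on Fe1, and N8, also on the metal, carries H8: `FC(F)(F)c1cccc(-n2ncc3c2CCC[C:6]3=[O:3])c1.[FeH2:1]<-1<-2(<-[NH:8](CC[P:5]2(C)C)CC[P]1(C)C)<-[C-]#[O+]>>[FeH+:1]<-1<-2(<-[C-]#[O+])<-[NH:8](CC[P:5]1(C)C)CC[P]2(C)C.FC(F)(F)c1cccc(-n2ncc3c2CCC[C@@H:6]3[O-:3])c1`. At the start Fe1 holds carbon monoxide and an amine pincer with two dimethylphosphino arms. The source of both energies and geometries is OrbMol v2, a neural network potential. An arrow in the drawing is a bond whose two electrons come from the ligand. On the other side of the drawing, C6 is a ketone carbon bonded to O3, in a carbon ring fused to a pyrazole, and a trifluoromethylphenyl group sits on a pyrazole nitrogen. The change drawn is a hydride transfer from iron to a carbonyl carbon, which gives an ion pair. As the drawing has it, C6-H1a forms, and Fe1-H1a breaks. In the product drawing O3 carries the negative charge, Fe1 carries the positive one, H1b stays on the iron, and C6 becomes a defined stereocentre.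

The drawing leaves me with a few things to settle. How far has H1a got at the top? What is O3 touching on the way? Where does H8 end up? Has H1a really left Fe1 at the finish? And how much of the way back survives once the motion of the hydrogen is counted?

First point, the outset: the two drawn molecules make up a single complex at the start. No bond lengths are given for the start and the end, as too few were checked.

Next point, the saddle of the step. At the top C6-H1a is 1.53 Å, and at the top Fe1-H1a is 1.64 Å. At the top O3···H8 comes to 1.95 Å, and N8-H8 is 1.03 Å at the top. At the top O3-C6 stands at 1.26 Å. Now the frame around the iron: Fe1-H1b is 1.54 Å at the top, and Fe1-N8 is 2.07 Å at the top. Fe1-P5 stands at 2.18 Å at the top.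

Last point, the finish. At the end H1a still bridges to Fe1, although the drawing gives no bond. H8 stays on N8, and at the end it holds O3 in an ion pair, and its own move was not followed.

Now the energies. OrbMol v2 was fitted to ωB97M-V/def2-TZVPD, and a small network trained at that level on like steps corrected its electronic energies. All three points were computed with paired spins, as a singlet. Gas-phase electronic energy is meant, counted from the starting form. The step climbs over a 9.7 kcal/mol barrier. Only one starting conformer and arrangement of the partners was followed. Counted from the start, the final form is 8.3 kcal/mol higher. The profile then gives 1.4 kcal/mol for the reverse step. One barrier of the step, forward or back, is near the error of the method. Electronic energies include no zero-point energy, while a hydrogen moves in this step. This is a single step of the cycle, from a complex taken as already formed.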